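How high is the barrier for `CC/[CH:9]=[CH:3]/[CH:7]=[CH:8]\[CH:5]=[C:1]=O>>CC[C@H:9]1[CH:3]=[CH:7][CH:8]=[CH:5][C:1]1=O`, and how much does that number depend on the level of theory?

Let us begin with the bonds, reading the labels off both sides. C1-C9 is the new bond. It joins C1, the ketene carbon that carries the oxygen, to C9, the carbon at the other end of the chain that bears the ethyl group. Nothing in the drawing breaks outright; the double bonds change places instead. C1-C5 drops to a single bond, C8-C7 drops to a single bond, and C3-C9 drops to a single bond. In the same step, C5-C8 rises to a double bond and C7-C3 rises to a double bond. Walking from C1 through C5, C8, C7, C3 and C9 and back to C1, you count a six-membered ring in the product. As drawn, from left to right, this step is a six-electron ring closure of a dienylketene to a cyclohexa-2,4-dienone.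

The saddle point and the minima on both sides were optimised at B3LYP-D3(BJ)/def2-SVP, and every other level here is a single point on those geometries. Two questions are open. What does going to each of the other levels do to the barrier, and what is the barrier at each of them? Here, energies are given in electronic energy at B3LYP-D3(BJ)/def2-SVP in the gas phase, unless something else is named, and a barrier is counted from the reactant at its lowest located minimum.

Take the shifts one at a time. In the calculation, going from B3LYP-D3(BJ)/def2-SVP to B3LYP/6-31G(d)//B3LYP-D3(BJ)/def2-SVP, in electronic energy in the gas phase, raises the barrier, counted from the reactant at its lowest located minimum, by 2.8 kcal/mol. Now the dispersion term. At B3LYP-D3(BJ)/def2-SVP, in electronic energy, the D3(BJ) dispersion term lowers the barrier, counted from the reactant at its lowest located minimum, by 3.1 kcal/mol. Next, going from B3LYP-D3(BJ)/def2-SVP to M06-2X/6-31G(d)//B3LYP-D3(BJ)/def2-SVP, in electronic energy in the gas phase, raises the barrier, counted from the reactant at its lowest located minimum, by 1.8 kcal/mol. After that, going from B3LYP-D3(BJ)/def2-SVP to PBE0-D3(BJ)/def2-TZVP//B3LYP-D3(BJ)/def2-SVP, in electronic energy in the gas phase, moves the barrier, counted from the reactant at its lowest located minimum, by 0.5 kcal/mol, which counts as about the same. Last, going from B3LYP-D3(BJ)/def2-SVP to ωB97X-D/def2-TZVP//B3LYP-D3(BJ)/def2-SVP, in electronic energy in the gas phase, raises the barrier, counted from the reactant at its lowest located minimum, by 4.0 kcal/mol.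

Now for the barriers themselves, with the geometry's own level in front and the others in the same order. Keeping the structures of the saddle point and of the minima on both sides as B3LYP-D3(BJ)/def2-SVP gave them, the barrier in electronic energy above the reactant at its lowest located minimum in the gas phase is 9.8 kcal/mol at B3LYP-D3(BJ)/def2-SVP, 12.5 kcal/mol at B3LYP/6-31G(d), 12.9 kcal/mol at B3LYP/def2-SVP, 11.5 kcal/mol at M06-2X/6-31G(d), 10.3 kcal/mol at PBE0-D3(BJ)/def2-TZVP and 13.8 kcal/mol at ωB97X-D/def2-TZVP.

The remaining question concerns the two ends of the step: how does the product side stand against the reactant side at each of these levels? The calculation assigns the step a -23.6 kcal/mol reaction energy in electronic energy between the separate, relaxed molecules of the two sides at B3LYP-D3(BJ)/def2-SVP in the gas phase, alongside a -21.0 kcal/mol reaction energy in electronic energy between the separate, relaxed molecules of the two sides at B3LYP/6-31G(d)//B3LYP-D3(BJ)/def2-SVP in the gas phase. Next stand a -19.8 kcal/mol reaction energy in electronic energy between the separate, relaxed molecules of the two sides at B3LYP/def2-SVP//B3LYP-D3(BJ)/def2-SVP in the gas phase and a -26.7 kcal/mol reaction energy in electronic energy between the separate, relaxed molecules of the two sides at M06-2X/6-31G(d)//B3LYP-D3(BJ)/def2-SVP in the gas phase. Last come a -24.4 kcal/mol reaction energy in electronic energy between the separate, relaxed molecules of the two sides at PBE0-D3(BJ)/def2-TZVP//B3LYP-D3(BJ)/def2-SVP in the gas phase and a -23.6 kcal/mol reaction energy in electronic energy between the separate, relaxed molecules of the two sides at ωB97X-D/def2-TZVP//B3LYP-D3(BJ)/def2-SVP in the gas phase.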